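On seeing the structures, the forecaster pictured an insertion of a dipole into the carbon-hydrogen bond of a terminal alkyne. The two molecules need names before that reasoning can be retold: partner A is `C[C-:4]=[N+:3]=[C:6](C)N`, which bears N3, C4 and C6, and partner B is `C#[CH:5]`, which bears C5 and H5. As drawn, C4 carries the formal negative charge and N3 the formal positive charge, while C6 bears a methyl and an amino group. The bonds that must change can be read from the drawing. C4-H5 forms, C6-C5 forms, and C5-H5 breaks. The five reacting atoms C4, N3, C6, C5 and H5 close a ring at the transition state.

The forecaster reasoned that C4 would act as the basic, carbanion-like end of the dipole and that the terminal hydrogen of the alkyne would be weakly acidic. It reasoned that the hydrogen would move to the basic carbon while the alkyne carbon it leaves closes onto the amino-bearing carbon. For the barrier, the forecaster argued that the carbon-hydrogen bond of the alkyne should be strong and that the amino group should stabilise the dipole and make it slower to react. Against this, the forecaster thought that the transfer of hydrogen to a carbanion should be favourable and that the step as a whole should be strongly exothermic. A geometrically demanding ring was expected to offset that driving force, and the barrier was expected to be neither small nor prohibitive.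

For the geometry, the forecaster expected the hydrogen transfer to run ahead of carbon-carbon bond formation. The breaking bond to hydrogen should then be clearly stretched but not yet broken, and the new carbon-carbon contact should still be long. On the position of the transition state, the forecaster reasoned that the exothermicity would pull it toward the reactants and that the reorganisation already under way would pull it the other way. It concluded that the transition state would be central.

The calculation can now be set beside this. The saddle point is located with a single imaginary frequency of 1144i cm-1, and its geometry shows lengths of 1.43 Å for C4-H5 and 2.36 Å for C6-C5 and 1.33 Å for C5-H5 at the transition state. For reference, the path begins with C5-H5 at 1.09 Å at the reactant end of the path and closes with C6-C5 at 1.49 Å at the product end of the path. As for the course of the reaction, the path has a single stage, and along the path C4-H5 and C5-H5 change together. The motion across the saddle point can be described bond by bond: C5-H5 makes up 53% of the stretching of the three forming and breaking bonds in the imaginary mode, and C6-C5 makes up 0% of the stretching of the three forming and breaking bonds in the imaginary mode.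

How far has each bond changed at that point? A convention is needed here: charges are IAO charges and bond orders are Wiberg bond orders in the IAO basis, at B3LYP-D3(BJ)/def2-SVP. By this measure, C5-H5 has covered 42% of the way to its product bond order at the transition state and C6-C5 has covered 21% of the way to its product bond order. Over the whole set, on average the three forming and breaking bonds stand at 36% of their change in bond order. The flow of charge between the two molecules is also available: partner A has given up 0.27 e of charge at the transition state.

The energies come next, and they too need a convention: barriers are counted from the separated molecules; unless something else is named they are given in electronic energy, in the gas phase, at ωB97M-V/def2-TZVP//B3LYP-D3(BJ)/def2-SVP. The calculation gives a barrier of 7.3 kcal/mol in electronic energy above the separated molecules at ωB97M-V/def2-TZVP//B3LYP-D3(BJ)/def2-SVP in the gas phase. A decomposition is available at the level of the geometry, where the 17.5 kcal/mol of electronic energy to distort partner A, the 22.5 kcal/mol of electronic energy to distort partner B and the electronic interaction energy of -35.6 kcal/mol between them add up to the barrier of 4.4 kcal/mol in electronic energy above the separated molecules at B3LYP-D3(BJ)/def2-SVP in the gas phase.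

The verdicts can then be taken item by item. On the breaking bond: the blind forecast of 1.35 Å for C5-H5 at the transition state came out 0.02 Å too long, which counts as a hit. On the forming carbon-carbon bond: the forecast of 2.15 Å for C6-C5 came out 0.21 Å too short. On the position along the path: the blind forecast that the transition state would be central does not hold: this is an early transition state. On the barrier: the blind forecast of 22.0 kcal/mol for the barrier in electronic energy above the separated molecules at ωB97M-V/def2-TZVP//B3LYP-D3(BJ)/def2-SVP in the gas phase came out 14.7 kcal/mol too high.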